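What number is the barrier of the step `[C@H]1(c2ccccc2)C[C@@H]1C(NN[C:8](c1cc(ccc1)NC(=O)[C@@H]1CCCC[C@@H]1C(=O)O)=[CH2:6])=O.[N:3](C)(C)[CH2:1]>>N(C([C@@H]1[C@H](C1)c1ccccc1)=O)N[C:8](c1cc(ccc1)NC([C@H]1[C@@H](C(O)=O)CCCC1)=O)[CH2:6][CH2:1][N:3](C)C`, given that one saddle point can be quoted in several ways?

One bond has to form, C6-C1, and C6-C8 turns into a single bond; no drawn bond breaks. C1 is the radical carbon of the dimethylaminomethyl radical, bonded to N3, and N3-C1 is drawn single on both sides. C6 is the methylene end of the double bond to C8, and C8 bears the aryl ring and a nitrogen atom. In the product the radical centre is drawn on C8. As drawn, the step is an addition of a carbon radical at the methylene end of a vinyl arene. How high is the barrier in the bare electronic energy? Where does it stand in free energy? And what becomes of it when the count begins at a different zero?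

All energies below use the setting: gas-phase electronic energy, with barriers counted from the isolated molecules, unless noted. OrbMol v2 (a neural network potential) produced both geometries and energies. The addition has a barrier of 3.1 kcal/mol in electronic energy above the separate molecules. A single initial conformer lies behind the barrier.

The next kind of energy on hand is free energy. The treatment of low modes after Grimme places each vibration's entropy between that of a harmonic oscillator and that of a free rotor, closer to the rotor the softer the vibration, while zero-point energy and enthalpy stay harmonic. The same saddle point shows a barrier of 16.9 kcal/mol in free energy (298 K and 1 atm, low modes treated after Grimme) above the separated molecules. On the scale of free energy, the barrier counted from the separated molecules is 13.8 kcal/mol above its value in electronic energy.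

From where is the barrier counted? A step of two partners offers two zeros, and so far the count has used one of them. The other one gives a barrier of 8.2 kcal/mol in electronic energy above the two partners' complex. From the two partners' complex the electronic barrier is 5.1 kcal/mol higher than from the separate molecules. In free energy, it gives a barrier of 9.4 kcal/mol in free energy above the partners' complex.

This step has a reaction energy of -24.3 kcal/mol in electronic energy between the minima at either end (the zero here is the complex, not the separate molecules). The potential was fitted to ωB97M-V in def2-TZVPD. To match DFT on like steps, the energy of the separated reactants was raised by four tenths of a kcal/mol.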